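In `C[S@:6](=O)[O:7][CH2:5][C:2](c1cccnc1)=[CH2:3]>>C[S@@:6](=O)([CH2:3][C:2](c1cccnc1)=[CH2:5])=[O:7]`, the alkene carbon C2 carries a pyridine ring, joined through the ring carbon meta to the ring nitrogen, and C2 is bonded to two methylene carbons, C3 and C5. The sulfur S6 bears a methyl group and an unlabelled oxygen drawn with a double bond.

The step drawn here, read from left to right, is a [2,3] rearrangement of an allyl sulfinate to an allyl sulfone.

The reactant `[CH2:3]=[C:2]([CH2:5][O:7][S@:6](C)=O)c1cccnc1` is a sulfinate ester with three substituents on S6: the methyl group, the unlabelled oxygen and the singly bonded oxygen O7. O7 links S6 to C5, and C5 links O7 to C2, while C3 is the terminal methylene of the alkene. The product `[CH2:5]=[C:2]([CH2:3][S:6](C)(=O)=[O:7])c1cccnc1` is a sulfone with four substituents on S6: the methyl group, two doubly bonded oxygens and C3. Here C3 is a methylene carbon between S6 and C2, and C5 is the terminal methylene of the alkene.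

Across the step, C3-S6 forms and C5-O7 breaks. C3-C2 drops to a single bond, C2-C5 rises to a double bond, and O7-S6 rises to a double bond. At the transition state, S6, O7, C5, C2 and C3 form a ring of five atoms.

The comparison is of electronic energies in the gas phase; one set of geometries, optimised at B3LYP-D3(BJ)/def2-SVP, serves both levels; by reaction energy is meant the difference between the reactant and the product, each at its lowest located minimum. For this step the calculation gives a reaction energy of 3.4 kcal/mol at B3LYP-D3(BJ)/def2-SVP and of -11.4 kcal/mol at B3LYP-D3(BJ)/def2-TZVP; that is a shift of -14.8 kcal/mol; the two levels give the reaction energy opposite signs. In this class, with 97 steps counted, the same change of level shifts the reaction energy by -14.5 kcal/mol in the median, by -15.4 kcal/mol to -13.2 kcal/mol in eight of ten; among those counted, this step lies inside that span. On a further step of the class, its reaction energy at B3LYP-D3(BJ)/def2-SVP less 14.5 kcal/mol stands for the one at B3LYP-D3(BJ)/def2-TZVP; 1.3 kcal/mol is the margin, as far as that span reaches from the median; such a margin covers the move from one level to the other and says nothing of the error left at the second. This step by the rule: 3.4 kcal/mol less 14.5 kcal/mol comes to -11.1 kcal/mol; at B3LYP-D3(BJ)/def2-TZVP the calculation gives -11.4 kcal/mol; the two values lie 0.3 kcal/mol apart, inside the margin.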